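A: Take the step as drawn: `c1cc(ccc1)Cc1sc(C(=O)[C:2]([O-:6])=O)cc1.C=C[CH2:3][Br:1]>>c1(ccccc1)Cc1ccc(s1)C([C:2]([O:6][CH2:3]C=C)=O)=O.[Br-:1]`. The forecaster thought that the carboxylate here should be a weakened nucleophile.

B: Name the step, then tell me what weakens it.

A: What happens here is a substitution of halide by a carboxylate. In the substrate the carboxylate carbon C2 is bonded to a ketone carbon, and that carbon carries a thiophene ring with a benzyl substituent. In the allyl bromide C3 carries Br1 and a vinyl group. O6-C3 forms and C3-Br1 breaks. The forecaster reasoned that the neighbouring ketone would pull charge from the carboxylate. It expected the thiophene ring and its benzyl substituent to stabilise the anion further.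

B: How much reactivity would that remove?

A: The forecaster judged the anion less reactive than a simple alkyl carboxylate. It reasoned that the anion would remain bare.

B: And the allyl bromide?

A: The forecaster argued that the adjacent vinyl group would overlap with the partly vacant orbital at C3. That overlap should lower the cost of the five-coordinate arrangement. The forecaster reasoned that bromide should be an excellent leaving group; it expected a clearly exothermic step.

B: What did it make of those opposing effects?

A: The forecaster judged that they would pull against each other; it guessed one figure for the barrier from the structures alone.

B: And the two changing bonds?

A: The forecaster reasoned that a downhill step should have a somewhat early transition state. It expected the weakened nucleophile to push that slightly later. C3-Br1 should be stretched from its normal length, and O6-C3 should stay long.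

B: Now the calculation.

A: Structures and energies come from OrbMol v2, a neural network potential. Barriers start from the complex of both partners, in gas-phase free energy (298 K and 1 atm, low modes after Grimme), if nothing else is said.

B: How high is the step?

A: The substrate and the allyl bromide face a 15.2 kcal/mol barrier, and the blind forecast of 15.0 kcal/mol for the barrier was 0.2 kcal/mol too low. The barrier comes from a single initial conformer.

B: What do the bonds look like at the saddle point?

A: The charges and the Wiberg bond orders were taken from GFN2-xTB. The saddle point shows an O6-C3 bond order of 0.28 at the transition state and a C3-Br1 bond order of 0.48. Beside them stands a C2-O6 bond order of 1.40.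

B: Give me the distances, bromide first.

A: For the leaving bromide the calculation shows C3-Br1 of length 1.98 Å at the path's reactant end and C3-Br1 at 2.46 Å in the transition state. The guess of 2.32 Å for C3-Br1 lay 0.14 Å too short.

B: And the new bond to oxygen?

A: The product carries O6-C3 at 1.46 Å at the end of the path, and the saddle point has O6-C3 measuring 2.07 Å in the transition state. The guess of 2.03 Å for O6-C3 turned out 0.04 Å too short. The potential stands in for ωB97M-V/def2-TZVPD.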